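The question is which bonds change in the step `CC1=C(O)C(C)(C)C(=O)C(/[C:6]([O:1][CH2:5][CH:7]=[CH2:8])=[CH:2]\C(C)C)=C1O>>CC1=C(O)C(C)(C)C(=O)C([C:6](=[O:1])[C@H:2](C(C)C)[CH2:8][CH:7]=[CH2:5])=C1O` and how high its barrier is. At the transition state, how long are the bond being made and the bond being broken, and what does it cost to reach that structure?

The reaction is the Claisen rearrangement of an allyl enol ether.

The answer begins with the drawn atoms. In the reactant, O1 joins C6 to the allyl group, whose atoms run C5, C7, C8, with C7 and C8 doubly bonded. C6 is doubly bonded to C2, and C2 bears a hydrogen and the isopropyl group. C6 also stands on a ring. That ring is six-membered and carries two hydroxyl groups, a ketone, a methyl group and a carbon with two methyl groups.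

Read as a chain, the reacting atoms run C2, C6, O1, C5, C7, C8. C8-C2 forms between the two outer atoms of that chain, and C5-O1 breaks inside it. In the product, O1-C6 has risen to a double bond and C6-C2 has dropped to a single bond. C7-C5 has risen to a double bond and C8-C7 has dropped to a single bond. O1 is now the ketone oxygen on C6, C2 bears the isopropyl group, a hydrogen and C8, and C5 is a terminal methylene carbon.

How long are the two drawn bonds at the transition state? The computed structure shows lengths of 2.19 Å for C8-C2 and 1.89 Å for C5-O1 in the transition state. Beside these stand C5-O1 at 1.43 Å at the reactant end and C8-C2 at 1.54 Å in the path's last minimum.

What about the bonding in that structure? Here GFN2-xTB gave the Wiberg bond orders. The bond being made and the bond being broken show a bond order of 0.35 for C8-C2 at the transition state and a bond order of 0.44 for C5-O1. Around C6, the computation finds a bond order of 1.38 for O1-C6 and a bond order of 1.43 for C6-C2. Within the allyl group, the computed structure has a bond order of 1.39 for C7-C5 and a bond order of 1.52 for C8-C7.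

How high is the climb to this saddle point? The scale is gas-phase electronic energy, from the minimum at the start of the path, except where stated. Both geometries and energies were computed with the neural network potential OrbMol v2. The calculation puts the step at a barrier of 27.5 kcal/mol. The barrier comes from a single initial conformer.

Where does the step finish in energy? The computed value is a reaction energy of -19.7 kcal/mol, between the two end minima. The potential mimics ωB97M-V with def2-TZVPD. To match DFT on steps of this kind, the energy of the saddle point was lowered by three tenths of a kcal/mol.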